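In `CC(C)C[C@H:8]([CH:9]=[CH2:6])[N+:7](C)(C)[O-:4]>>CC(C)C/[CH:8]=[CH:9]/[CH2:6][O:4][N:7](C)C`, C6-O4 forms and C8-N7 breaks. The step drawn here, read from left to right, is a [2,3]-Meisenheimer rearrangement of an allylic amine oxide. The left side is a tertiary amine oxide, `[CH2:6]=[CH:9][C@@H:8](CC(C)C)[N+:7](C)(C)[O-:4]`, one overall neutral molecule with a formal positive charge on N7 and a formal negative charge on O4. The right side is an alkoxyamine, `CC(C)C/[CH:8]=[CH:9]/[CH2:6][O:4][N:7](C)C`, also one molecule, and its structure carries no formal charge at any atom. O4 stands terminal on the left; on the right it is a bridge between C6 and N7. The three carbons C8, C9 and C6 make up the allylic unit, and its point of attachment to the nitrogen-oxygen pair is C8 on the left and C6 on the right. Within that unit, C6-C9 drops to a single bond and C9-C8 rises to a double bond. C6 is the terminal methylene carbon of a vinyl group in the reactant and an oxygen-bearing methylene carbon in the product. C8 is a stereocentre in the reactant and bears an isobutyl group; in the product it is an alkene carbon, and no stereocentre remains. The double bond of the product is drawn trans, with the isobutyl group on C8 and C6 on C9 on opposite sides. Throughout this class one molecule becomes another; energies, geometries and harmonic frequencies alike come from B3LYP-D3(BJ)/def2-SVP, gas phase; both reaction energies are taken between the reactant and the product, each at its lowest located minimum, the reactant side's energy being taken off the product side's. In electronic energy the reaction energy is -17.1 kcal/mol, with zero-point energy -17.6 kcal/mol: this step's correction comes to -0.5 kcal/mol. Zero-point energy is what vibrations hold even at absolute zero; as many molecules leave as entered, and what changes is how stiff the vibrations are. Taking every class together, over 14,077 computed steps in which one molecule becomes another, none larger than 26 non-hydrogen atoms, around a median of 0.0 kcal/mol, four in five of the corrections lie from -0.9 kcal/mol to +1.8 kcal/mol; for a step whose class is not counted, that gives: the electronic reaction energy as it stands, margin 1.8 kcal/mol. The 33 steps counted for this class have their median correction at -0.7 kcal/mol, and four in five of the corrections lie between -1.0 kcal/mol and -0.1 kcal/mol; this step lies inside that range. Knowing the class sharpens the estimate: take 0.7 kcal/mol off the electronic reaction energy of a further step to reach the one with zero-point energy, margin 0.6 kcal/mol, that range's farthest reach from its median; it is the correction's spread that the margin measures: how accurate the reaction energy is at this level is another matter. Here the rule by the count of molecules leaves -17.1 kcal/mol as it stands, and the calculation gives -17.6 kcal/mol: a gap of 0.5 kcal/mol, inside that rule's margin of 1.8 kcal/mol. The class's rule, worked likewise: -17.1 kcal/mol less 0.7 kcal/mol gives -17.8 kcal/mol, 0.2 kcal/mol from the computed -17.6 kcal/mol, inside the class's margin of 0.6 kcal/mol; of the two the class's rule lands nearer.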